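In `C[CH:8]=[N+:5]=[N-:6]` the carbon C8 bears a methyl group and a hydrogen and is joined to N5, which carries the formal positive charge; the terminal N6 carries the negative one. In `CC(=O)O[CH:9]=[C:1](C)C` the alkene carbon C9 bears the acetoxy oxygen and a hydrogen, while C1 bears two methyl groups. The product `CC(=O)O[C@@H:9]1[N:6]=[N:5][C@@H:8](C)[C:1]1(C)C` shows how the ends are paired. C8-C1 forms, and N6-C9 forms, so a ring closes in which the acetoxy-bearing carbon is bonded to nitrogen and the dimethyl carbon to the methyl-bearing carbon. C8-N5 drops to a single bond and C1-C9 drops to a single bond, and the two nitrogens are drawn with a double bond between them in the product. At the saddle point the reacting atoms form a ring of five atoms. The saddle point and the minima on both sides were optimised at B3LYP-D3(BJ)/def2-SVP in the gas phase; each further level is a single point on those structures. How high is the barrier, and what is the reaction energy? A convention comes before any answer: energies are given in electronic energy at B3LYP-D3(BJ)/def2-SVP in the gas phase, unless something else is named, and a barrier is counted from the separated molecules. The optimisation itself yields a barrier in electronic energy above the separated molecules at B3LYP-D3(BJ)/def2-SVP in the gas phase that comes to 16.0 kcal/mol. The ring closure comes with a -31.4 kcal/mol reaction energy in electronic energy between the separate, relaxed molecules of the two sides at B3LYP-D3(BJ)/def2-SVP in the gas phase. What do the other levels give for the same saddle point? The list starts with the level that carries the same functional name, where the calculation finds a barrier in electronic energy above the separated molecules at B3LYP/6-31G(d)//B3LYP-D3(BJ)/def2-SVP in the gas phase that comes to 25.6 kcal/mol. As a shift, set against B3LYP-D3(BJ)/def2-SVP, B3LYP/6-31G(d)//B3LYP-D3(BJ)/def2-SVP raises the barrier, counted from the separated molecules, by 9.6 kcal/mol, both in electronic energy in the gas phase. Its companion number is a -25.4 kcal/mol reaction energy in electronic energy between the separate, relaxed molecules of the two sides at B3LYP/6-31G(d)//B3LYP-D3(BJ)/def2-SVP in the gas phase. Next stands the triple-zeta level of the same family, with a barrier in electronic energy above the separated molecules at B3LYP-D3(BJ)/def2-TZVP//B3LYP-D3(BJ)/def2-SVP in the gas phase that comes to 19.4 kcal/mol. Here set against B3LYP-D3(BJ)/def2-SVP, B3LYP-D3(BJ)/def2-TZVP//B3LYP-D3(BJ)/def2-SVP raises the barrier, counted from the separated molecules, by 3.4 kcal/mol, both in electronic energy in the gas phase. The two sides are then separated by a -27.1 kcal/mol reaction energy in electronic energy between the separate, relaxed molecules of the two sides at B3LYP-D3(BJ)/def2-TZVP//B3LYP-D3(BJ)/def2-SVP in the gas phase. The remaining three levels share that basis set. One of them returns a barrier in electronic energy above the separated molecules at PBE0-D3(BJ)/def2-TZVP//B3LYP-D3(BJ)/def2-SVP in the gas phase that comes to 19.0 kcal/mol, and set against B3LYP-D3(BJ)/def2-SVP, PBE0-D3(BJ)/def2-TZVP//B3LYP-D3(BJ)/def2-SVP raises the barrier, counted from the separated molecules, by 3.0 kcal/mol, both in electronic energy in the gas phase. Another has a barrier in electronic energy above the separated molecules at M06-2X/def2-TZVP//B3LYP-D3(BJ)/def2-SVP in the gas phase that comes to 21.0 kcal/mol, and set against B3LYP-D3(BJ)/def2-SVP, M06-2X/def2-TZVP//B3LYP-D3(BJ)/def2-SVP raises the barrier, counted from the separated molecules, by 5.0 kcal/mol, both in electronic energy in the gas phase. For the last of them the result is a barrier in electronic energy above the separated molecules at ωB97X-D/def2-TZVP//B3LYP-D3(BJ)/def2-SVP in the gas phase that comes to 22.6 kcal/mol, and set against B3LYP-D3(BJ)/def2-SVP, ωB97X-D/def2-TZVP//B3LYP-D3(BJ)/def2-SVP raises the barrier, counted from the separated molecules, by 6.5 kcal/mol, both in electronic energy in the gas phase. Outside that comparison, ωB97M-V/def2-TZVP, which benchmarks usually find more accurate, gives this step a barrier of 19.8 kcal/mol and a reaction energy of -39.2 kcal/mol on the same geometries.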